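Follow the reaction `COC(=O)[CH:8]=[N+:5]=[N-:7].C1COC([C:6]#[CH:1])O1>>COC(=O)[C@@H:8]1[N:5]=[N:7][CH:1]=[C:6]1C1OCCO1` along its path from the reactant end to the product end: which bonds change, where does the transition state lie, and how high is the barrier?

At the reactant end every bond stands as drawn. The diazo compound `COC(=O)[CH:8]=[N+:5]=[N-:7]` holds a chain of C8, N5 and N7: C8 carries one hydrogen and the methyl ester group and is double-bonded to N5, N5 bears the formal positive charge, and the terminal N7 bears the formal negative charge. The alkyne `C1COC([C:6]#[CH:1])O1` has a triple bond between C1 and C6. C1 is the terminal carbon and carries one hydrogen. C6 carries a saturated ring with two oxygen atoms, joined through the carbon that stands between those oxygens. Neither the ester group nor that ring takes part in the bond changes as drawn.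

As drawn, from left to right, this step is a 1,3-dipolar cycloaddition of a diazo compound to an alkyne.

Two bonds form, and the drawing fixes which ones: C8-C6 and N7-C1. So a new ring closes through C8, N5, N7, C1 and C6, five atoms in all. In the product as drawn, C8-N5 is a single bond where the reactant has a double bond, and C6-C1 is a double bond where the reactant has a triple bond. N5 and N7 are joined by a double bond in the product, and both formal charges are gone. C8 keeps its hydrogen and its ester group and now has four single bonds; C1 keeps its hydrogen.

Energies and bond orders come next. Unless something else is named, an energy here is an electronic energy at B3LYP-D3(BJ)/def2-SVP in the gas phase and a barrier is counted from the complex of the two partners. By bond order is meant the Wiberg bond order in the IAO basis.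

Where does the transition state lie? The transition state lies at 34% of the stretch of the path in which the bonds change. How far apart are C8 and C6, and N7 and C1, at that place? 34% into the stretch of the path in which the bonds change, the electronic energy at B3LYP-D3(BJ)/def2-SVP in the gas phase stands at 18.6 kcal/mol above the complex of the two partners; C8-C6 is 2.23 Å long (bond order 0.31), N7-C1 is 2.24 Å long (0.29). The transition state has the s-cis shape: the non-reacting carbonyl group on C8 has its oxygen on the same side of its bond to C8 as the double bond C8-N5.

How high is the barrier? The calculation gives a barrier of 18.6 kcal/mol above the complex of the two partners, in electronic energy at B3LYP-D3(BJ)/def2-SVP in the gas phase. Beside it stands a barrier of 21.6 kcal/mol above the complex of the two partners, in electronic energy at ωB97M-V/def2-TZVP//B3LYP-D3(BJ)/def2-SVP in the gas phase.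

In bond order, how far along their change do C8-C6 and N7-C1 stand at the transition state? At the transition state the two forming bonds stand, on average, at 28% of their change in bond order; under 40% counts as early and over 60% as late, so it is early; the per cent of the stretch measures something else, the place on the way. The path runs in one stage.

On the product side of the transition state, the atoms to look at are again C8 and C6, N7 and C1. 73% into the stretch of the path in which the bonds change, the electronic energy at B3LYP-D3(BJ)/def2-SVP in the gas phase stands at 7.4 kcal/mol below the complex of the two partners; C8-C6 is 1.76 Å long (bond order 0.83), N7-C1 is 1.86 Å long (0.78). From the point at 73% of that stretch the energy has 36.6 kcal/mol yet to fall to the minimum at the product end of the path. The calculation finds a reaction energy of -44.0 kcal/mol between the minima at the two ends of the path, in electronic energy at B3LYP-D3(BJ)/def2-SVP in the gas phase.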